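`CC[C@@H]1[C@@H](C(=O)OC)[C@:4]2(C)[N:1]=[N:5][C@H:6]1[N:9]=[N:8]2`

Start with what is drawn. C4 carries a methyl group. Its ring neighbour carries the ester group. C6 carries a hydrogen, and its ring neighbour carries the ethyl group. Two bridges of two nitrogens each join C4 and C6: N1 and N5 on one side, N8 and N9 on the other. I write the step down: `CC[C@@H]1[C@@H](C(=O)OC)[C@:4]2(C)[N:1]=[N:5][C@H:6]1[N:9]=[N:8]2>>CC[C@@H]1[C@@H](C(=O)OC)[C:4](C)=[N:1][N:5]=[CH:6]1.[N:9]#[N:8]`. As drawn, from left to right, this step is a retro-Diels-Alder loss of dinitrogen from the bicyclic adduct of an azine and an alkene.

Now the bonds. C4-N8 breaks. N9-C6 breaks. N8-N9 rises to a triple bond, and N8 and N9 leave as dinitrogen. C4-N1 rises to a double bond. C6-N5 rises to a double bond. N5-N1 drops to a single bond. That is my bookkeeping, and I commit to it.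

What would one expect from these structures? The forecaster expected a single stage with one saddle and no intermediate. The forecaster reasoned that both bonds should break in one motion. It thought that the loss of dinitrogen should release a great deal of energy. The forecaster concluded that the transition state should therefore be early and should resemble the reactant. The forecaster expected C4-N8 to change before N9-C6 because the more substituted C4 should bear partial radical or cationic character better. The forecaster reasoned that the barrier should depend on the ease of dinitrogen loss and the gain of conjugation, and it guessed a number from those.

Now I walk the path from the reactant end. For the numbers, energies are given in electronic energy at B3LYP-D3(BJ)/def2-SVP in the gas phase, unless something else is named, and a barrier is counted from the minimum at the reactant end of the path. For the bonds, bond orders are Wiberg bond orders in the IAO basis. The two bonds I watch are C4-N8 and N9-C6. At 4% of the stretch of the path in which the bonds change the electronic energy at B3LYP-D3(BJ)/def2-SVP in the gas phase is 2.7 kcal/mol above the minimum at the reactant end of the path, with C4-N8 at 1.58 Å (bond order 0.86), N9-C6 at 1.54 Å (0.90).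

Where does the transition state lie? The transition state lies at 29% of the stretch of the path in which the bonds change. The blind forecast that the transition state would be early does not hold: judged by how far the bond changes have come, the transition state is central.

I take the height next. The climb to that saddle comes out as a barrier of 9.4 kcal/mol in electronic energy above the minimum at the reactant end of the path at B3LYP-D3(BJ)/def2-SVP in the gas phase. Beside it stands a barrier of 12.4 kcal/mol in electronic energy above the minimum at the reactant end of the path at ωB97M-V/def2-TZVP//B3LYP-D3(BJ)/def2-SVP in the gas phase. The blind forecast of 24.0 kcal/mol for the barrier in electronic energy above the minimum at the reactant end of the path at B3LYP-D3(BJ)/def2-SVP in the gas phase was 14.6 kcal/mol too high.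

Do the two carbon-nitrogen bonds break one after the other? The blind forecast that C4-N8 would change before N9-C6 along the path does not hold: along the path C4-N8 and N9-C6 change together. C4-N8 and N9-C6 are about equally far along at the transition state. C4-N8 reaches half of its change at 34% of the stretch of the path in which the bonds change, and N9-C6 reaches half of its change at 36% of that stretch.

How many stages does the path have? The blind forecast that the path would run in one stage holds: the path has a single stage.

Then I look again at C4-N8 and N9-C6. At 74% of the stretch of the path in which the bonds change the electronic energy at B3LYP-D3(BJ)/def2-SVP in the gas phase is 10.2 kcal/mol below the minimum at the reactant end of the path, with C4-N8 at 2.26 Å (bond order 0.10), N9-C6 at 2.24 Å (0.12). At 74% of that stretch the path is not yet at its end: the energy there lies 25.3 kcal/mol above the minimum at the product end of the path. The step comes out with a -35.5 kcal/mol reaction energy in electronic energy between the minima at the two ends of the path at B3LYP-D3(BJ)/def2-SVP in the gas phase.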